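On the left of `O=C(C(F)(F)F)[C:4]1=[CH:7][CH2:13][CH2:8][CH:9]=[CH:6]1.N#C/[CH:5]=[CH:11]\C#N>>O=C(C(F)(F)F)[c:4]1[cH:7][cH:13][cH:8][cH:9][cH:6]1.N#C[CH2:5][CH2:11]C#N`, a trifluoroacetyl group sits on C4 of a six-membered ring, and one cyano group sits on each of C5 and C11.

The step drawn here, read from left to right, is a transfer of two hydrogens from a dihydroarene to an alkene, drawn as one step.

The ring molecule is a cyclohexadiene whose atoms run C4, C7, C13, C8, C9, C6, with C4-C7 and C9-C6 drawn double. C7 and C9 each carry one hydrogen, and C6 carries one as well. C13 and C8 are neighbouring methylene carbons, and no group other than hydrogen stands on either of them; H13 is the reacting hydrogen on C13 and H8 the reacting hydrogen on C8. The second molecule on the left is maleonitrile, with C5-C11 drawn double, one hydrogen on each of these two carbons, and the two cyano groups cis to each other. On the right stand trifluoroacetophenone and succinonitrile. H13 passes from C13 to C5: H13-C13 breaks and H13-C5 forms. H8 passes from C8 to C11: C8-H8 breaks and H8-C11 forms. C5-C11 drops to a single bond, and C5 and C11 are the two methylene carbons of succinonitrile, each bonded to one cyano group. With one hydrogen gone from each of C13 and C8, the six-membered ring of trifluoroacetophenone is a benzene ring, with the trifluoroacetyl group on C4.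

One set of geometries, optimised at B3LYP-D3(BJ)/def2-SVP, serves both levels; each reaction energy is taken between the separate, relaxed molecules of the two sides; the comparison is of electronic energies in the gas phase. At M06-2X/def2-TZVP this step's reaction energy is -39.1 kcal/mol; at ωB97M-V/def2-TZVP it is -38.6 kcal/mol: the reaction energy shifts by +0.5 kcal/mol. For this class (42 counted steps), the same change of level shifts the reaction energy by +0.6 kcal/mol in the median, by +0.4 kcal/mol to +0.8 kcal/mol in eight of ten; this step is among those counted and lies inside that span. Given a further step of the class, its reaction energy at M06-2X/def2-TZVP plus 0.6 kcal/mol stands for the one at ωB97M-V/def2-TZVP, give or take 0.2 kcal/mol (how far the span above reaches from its median); the margin tells how well the one level can stand in for the other in this class, not how accurate either is. Worked on this step, -39.1 kcal/mol plus 0.6 kcal/mol makes -38.5 kcal/mol; the calculation at ωB97M-V/def2-TZVP has -38.6 kcal/mol, 0.1 kcal/mol away, inside the margin.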